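The bonds to be made and broken in this step can be read off the labelled reaction `CC(C)C[C@H:3]1[CH2:9][C@@H:11]2[CH:10]=[CH:7][C@H:8]1[CH:6]=[CH:2]2>>CC(C)C[CH:3]=[CH2:9].[cH:11]1[cH:10][cH:7][cH:8][cH:6][cH:2]1`. As drawn, from left to right, this step is a retro-Diels-Alder loss of an alkene from a bicyclooctadiene to an arene. Two bonds have to break, C11-C9 and C8-C3. The product side shows no new connection between atoms that are unbonded in the reactant; what is new there are multiple bonds between atoms already joined. The reactant is one bicyclic hydrocarbon: a six-membered carbon ring of C11, C10, C7, C8, C6 and C2, with C11 and C8 spanned by the two-carbon bridge C9-C3. The product side holds two molecules, benzene `[cH:11]1[cH:10][cH:7][cH:8][cH:6][cH:2]1`, built from those six ring carbons, and the open-chain alkene `[CH2:9]=[CH:3]CC(C)C`, built from the bridge and its substituent. C3-C9 rises to a double bond. C11-C10, C11-C2, C7-C8 and C8-C6, drawn single in the reactant, gain double-bond character in the benzene ring. C10-C7 and C6-C2 are drawn double in the reactant and stand as ring bonds in benzene. The products carry no stereocentre, whereas C3, C8 and C11 are drawn as stereocentres in the reactant. C9 is a methylene carbon, C3 carries the isobutyl group and one hydrogen, and C11 and C8 carry one hydrogen each. Everything here is at B3LYP-D3(BJ)/def2-SVP in the gas phase, the geometries and harmonic frequencies too; the class is one in which one molecule becomes two; both reaction energies are differences between the separate, relaxed molecules of the two sides, product side less reactant side. In electronic energy the reaction energy is -6.7 kcal/mol, with zero-point energy -10.5 kcal/mol: this step's correction comes to -3.8 kcal/mol. Zero-point energy is what vibrations hold even at absolute zero; where one molecule splits, some of its vibrations turn into translation and rotation of the two parts, which takes from the product side's zero-point energy. Whatever the class, over 8,144 computed steps in which one molecule becomes two, the largest with 24 non-hydrogen atoms, the corrections have their median at -3.8 kcal/mol; -5.0 kcal/mol to -2.4 kcal/mol holds four in five; a step of an unknown class can go by this: take 3.8 kcal/mol off its electronic reaction energy, give or take 1.4 kcal/mol. The 149 steps counted for this class have their median correction at -4.4 kcal/mol, and four in five of the corrections lie between -4.9 kcal/mol and -3.6 kcal/mol; this step's own correction lies inside that range. The finer rule puts the reaction energy with zero-point energy of a further step of the class at its electronic reaction energy less 4.4 kcal/mol, margin 0.8 kcal/mol, that range's farthest reach from its median; what the margin covers is the correction's spread, not the error of a reaction energy. On this step the rule by the count of molecules gives -10.5 kcal/mol, which is the computed value to the tenth. Worked with the class's median, -6.7 kcal/mol less 4.4 kcal/mol comes to -11.1 kcal/mol, 0.6 kcal/mol from the computed -10.5 kcal/mol, inside the class's margin of 0.8 kcal/mol; the nearer estimate is the coarser one.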